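The bonds at stake in `CCC(C)=[C:3]=[O:2].C[C:6](F)=[C:7]=O>>CC/C(C)=[C:3]1\[O:2][C:7](=O)[C@:6]1(C)F` are four: C6-C3 and C7-O2 form, and C6-C7 and C3-O2 each drop to a single bond. No bond breaks as drawn, and every atom of the two ketenes reappears in the product. The ketene with an ethyl and a methyl group on its terminal carbon brings C3 and O2. Here C3 is the central carbon of the cumulated chain, double-bonded on one side to the carbon with those two groups and on the other to O2. The second ketene brings C6 and C7. C6 is its terminal carbon and carries a methyl group and a fluorine, while C7 is its central carbon, double-bonded to C6 and to an unlabelled oxygen.

The product as drawn holds a four-membered ring of three carbons and one oxygen, a lactone. Going round it, C3 is joined to O2, O2 to C7, C7 to C6, and C6 back to C3. O2 ends as the ring oxygen, with single bonds to C3 and C7. C7 ends as the carbonyl carbon of the lactone, with its double bond to the unlabelled oxygen intact. C3 retains its double bond to the carbon with the ethyl and methyl groups, and that double bond now stands outside the ring, with its geometry defined in the drawing. C6 becomes a stereocentre: it bears a methyl group, a fluorine, C7 and C3, four different substituents, and the product is drawn with one configuration there.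

How high is the barrier to this union of two ketenes, and how far does it differ from one setting to the next?

Each number in a solvent rests on single points at the gas-phase geometries, in electronic energy at B3LYP-D3(BJ)/def2-SVP, and is set against the gas phase; the barrier is counted from the complex of the two partners; up to 0.5 kcal/mol counts as about the same.

The calculation arrives at a barrier of 19.1 kcal/mol in the gas phase.

In the conductor-like model acetonitrile lowers the barrier by 0.5 kcal/mol and toluene lowers it by 0.3 kcal/mol: both count as about the same as in the gas phase.

In SMD acetonitrile lowers the barrier by 0.6 kcal/mol and toluene lowers it by 0.3 kcal/mol: the second counts as about the same as in the gas phase.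

For each solvent the two continuum models, the conductor-like one and SMD, give barriers within 0.5 kcal/mol of each other.

By charge is meant the IAO charge.

The labelled atoms are C3 and O2 of the first ketene and C6 and C7 of the second; at them C6-C3 and C7-O2 form, and C6-C7 and C3-O2 each drop to a single bond.

At the transition state the labelled atoms bear 0.20 e more charge, signs aside, than at the reactant end of the path.

In every 100 steps computed alike whose labelled atoms bear over 0.10 e more charge, signs aside, at the transition state, acetonitrile in the conductor-like model lowers the barrier in 64, raises it in 16 and leaves it about the same in 20: this step belongs to the 20 with about the same barrier; in SMD acetonitrile lowers this step's barrier.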